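`C[c:7]1[n:5][n:4][cH:8][n:9][n:11]1.CN(C)[CH:10]=[CH2:2]`

The forecaster thought of the nitrogen-rich ring right away: it should be an electron-poor diene working through its two carbons C7 and C8, and the enamine double bond C10-C2 should be the electron-rich dienophile. The forecaster reasoned that donation from the highest occupied orbital of the enamine into the lowest unoccupied orbital of the ring would be a very favorable pairing, so the barrier should be low. The forecaster argued that the dimethylamino group on C10 would put the nucleophilic character on the terminal carbon C2. It reasoned that the hydrogen-bearing C8 should be more electrophilic and easier to reach than the methyl-bearing C7. The forecaster expected first contact between C2 and C8. It expected the C8-C2 bond to run clearly ahead at the saddle point, while C7-C10 should still be long. The forecaster assumed that charge flowing from the enamine into the ring would stabilise the transition state ahead of the ring geometry, and it concluded that the transition state should be early. The forecaster guessed one figure for the barrier and one length for each forming bond.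

Now the structures as drawn. As drawn, from left to right, this step is a Diels-Alder reaction of an azine with an alkene. Partner A is `C[c:7]1[n:5][n:4][cH:8][n:9][n:11]1`, which bears N4, N5, C7, C8, N9 and N11, and partner B is `[CH2:2]=[CH:10]N(C)C`, which bears C2 and C10. C7 carries the methyl group, C8 a hydrogen, C10 the dimethylamino group, and C2 is the methylene end. Two bonds form, C7-C10 and C8-C2. C10-C2 drops to a single bond, and so do the four ring bonds C7-N5, C7-N11, N4-C8 and N9-C8. N5-N4 and N11-N9 each rise to a double bond. In the product C7 and C8 are linked by three two-atom bridges: C10-C2, N5-N4 and N11-N9.

Where do the two new bonds stand at the saddle point? The optimised transition state has C7-C10 at 2.69 Å at the transition state. The forecast of 2.85 Å for C7-C10 came out 0.16 Å too long. On the other new bond the structure shows C8-C2 at 1.89 Å; the forecast of 2.15 Å for C8-C2 came out 0.26 Å too long. For scale, the path closes with C7-C10 at 1.61 Å at the product end of the path and C8-C2 at 1.54 Å.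

Next the electrons, and a definition for these notes: by bond order is meant the Wiberg bond order in the IAO basis, by charge the IAO charge, at B3LYP-D3(BJ)/def2-SVP. How far have the bonds moved? The transition state carries a bond order of 0.12 for C7-C10 at the transition state and a bond order of 0.55 for C8-C2. Among the bonds that only shift their order, the structure has a bond order of 1.57 for N5-N4, a bond order of 1.54 for N11-N9 and a bond order of 1.33 for C10-C2. Around C7 the ring shows a bond order of 1.30 for C7-N11 and a bond order of 1.30 for C7-N5. Around C8 it shows a bond order of 1.17 for N9-C8 and a bond order of 1.15 for N4-C8. C7-C10 stands at 13% of its change in bond order, while C8-C2 stands at 57% of its change in bond order. On average the two forming bonds stand at 35% of their change in bond order. The blind forecast that the transition state would be early holds: the transition state is early. Along the path C8-C2 changes before C7-C10, and the path runs in one stage.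

What happens to the charge between the two molecules? Partner B has given up 0.37 e of charge at the transition state, and partner A has taken up 0.37 e of charge at the transition state.

Now the energies. Barriers are counted from the separated molecules; unless something else is named they are given in electronic energy, in the gas phase, at ωB97M-V/def2-TZVP//B3LYP-D3(BJ)/def2-SVP. Where do the frontier orbitals of the separated molecules sit? Partner B has the HOMO of partner B at -5.3 eV at B3LYP-D3(BJ)/def2-SVP, and partner A has the LUMO of partner A at -3.0 eV at B3LYP-D3(BJ)/def2-SVP. The gap from the HOMO of partner B to the LUMO of partner A at B3LYP-D3(BJ)/def2-SVP, 2.3 eV, is smaller than the gap from the HOMO of partner A to the LUMO of partner B at B3LYP-D3(BJ)/def2-SVP, 7.6 eV.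

What does it cost to bring the two into shape for the saddle point? The electronic distortion energy of partner A at B3LYP-D3(BJ)/def2-SVP in the gas phase, 21.9 kcal/mol, is larger than that of partner B, 8.8 kcal/mol. Split into distortion and interaction, the 21.9 kcal/mol of electronic energy to distort partner A, the 8.8 kcal/mol of electronic energy to distort partner B and the electronic interaction energy of -27.1 kcal/mol between them add up to the barrier of 3.6 kcal/mol in electronic energy above the separated molecules at B3LYP-D3(BJ)/def2-SVP in the gas phase.

Over the whole step the calculation arrives at a reaction energy of -19.1 kcal/mol in electronic energy between the separate, relaxed molecules of the two sides at ωB97M-V/def2-TZVP//B3LYP-D3(BJ)/def2-SVP in the gas phase. For the height of the saddle point it gives a 10.9 kcal/mol barrier in electronic energy above the separated molecules at ωB97M-V/def2-TZVP//B3LYP-D3(BJ)/def2-SVP in the gas phase. The blind forecast of 8.0 kcal/mol for the barrier in electronic energy above the separated molecules at ωB97M-V/def2-TZVP//B3LYP-D3(BJ)/def2-SVP in the gas phase came out 2.9 kcal/mol too low.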